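`C1COC([C:9](/[CH:4]=[CH:1]\[CH:5]=[CH2:8])=[O:2])O1`

Notes to self on this one. Look at what hangs on the reacting atoms: C9 is a ketone carbon, double-bonded to O2, and it also carries a five-membered ring with two oxygens, attached through the ring carbon between those oxygens. Its remaining partner is C4, the start of a chain of four carbons, C4, C1, C5 and C8, which stops at a methylene end on C8. C4, C1 and C5 each carry a single hydrogen, C8 two. The step as drawn: `C1COC([C:9](/[CH:4]=[CH:1]\[CH:5]=[CH2:8])=[O:2])O1>>C1COC([C:9]2=[CH:4][CH:1]=[CH:5][CH2:8][O:2]2)O1`. The step drawn here, read from left to right, is a 6 pi electrocyclic ring closure.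

The left side, `[CH2:8]=[CH:5]/[CH:1]=[CH:4]\[C:9](=[O:2])C1OCCO1`, is an open-chain dienone, with the C1-C4 double bond drawn cis, C9 and C5 on the same side of it. The right side, `[CH:1]1=[CH:5][CH2:8][O:2][C:9](C2OCCO2)=[CH:4]1`, is a six-membered ring of one oxygen and five carbons: O2, C9, C4, C1, C5 and C8. C8-O2 forms; it is the one new bond, and no connection between two atoms is gone. The drawn double bonds move around the ring. C9-O2 drops to a single bond. C1-C4 drops to a single bond. C8-C5 drops to a single bond. C4-C9 rises to a double bond. C5-C1 rises to a double bond.

The comparison is of electronic energies in the gas phase; each reaction energy is taken between the reactant and the product, each at its lowest located minimum; both levels are run on one set of geometries, from B3LYP-D3(BJ)/def2-SVP. From B3LYP-D3(BJ)/def2-SVP to B3LYP-D3(BJ)/def2-TZVP this step's reaction energy goes from -0.8 kcal/mol to 1.5 kcal/mol, a shift of +2.3 kcal/mol; the reaction energy's sign turns between the two levels. For this class (178 counted steps), the shift has its median at +2.9 kcal/mol; +2.0 kcal/mol to +3.5 kcal/mol holds eight of ten; this step is among those counted and lies inside that span. With a further step of this class in hand, add 2.9 kcal/mol to the value at B3LYP-D3(BJ)/def2-SVP, and the result estimates its reaction energy at B3LYP-D3(BJ)/def2-TZVP, with a margin of 0.9 kcal/mol, that span's farthest reach from its median; the margin tells how well the one level can stand in for the other in this class, not how accurate either is. This step by the rule: -0.8 kcal/mol plus 2.9 kcal/mol comes to 2.1 kcal/mol, against 1.5 kcal/mol at B3LYP-D3(BJ)/def2-TZVP, 0.6 kcal/mol away, inside the margin. For steps of this kind the more reliable ωB97M-V/def2-TZVP puts the reaction energy about 5 kcal/mol lower than B3LYP-D3(BJ)/def2-TZVP does, which would make it about -4 kcal/mol for this step. In electronic energy the step is therefore downhill, not uphill.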